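Methyl groups stand at both carbons that exchange hydrogen in `CO[C:10]([N-:9][N+:6]#[C:8]C)=[C:1](C)[CH3:5]>>CO/[C:10](=[N:9]/[N:6]=[CH:8]/C)[C:1](C)=[CH2:5]`: C8 carries one, and C5 is itself one of the two methyl groups on C1. The step drawn here, read from left to right, is a [1,6] shift of hydrogen from a methyl group, cis to the dipole on the far carbon of the vinyl group, to the nitrile carbon of an N-vinyl nitrile imine, giving an azine. This shift is one of two rival steps of this nitrile imine, and this calculation does not show it to beat the other, ring closure to a 4H-pyrazole; with an alkoxy group on its inner carbon the product has an azine's skeleton, but strictly it is a hydrazonate ester. The reactant `C[C:8]#[N+:6][N-:9][C:10](OC)=[C:1](C)[CH3:5]` contains the chain C8, N6, N9, C10, with a triple bond between C8 and N6, a formal positive charge on N6 and a formal negative charge on N9. C10 bears a methoxy group and is doubly bonded to C1, and these two carbons make up the vinyl group. H5 passes from C5 to C8: H5-C5 breaks and H5-C8 forms in the same step. C5-C1 rises to a double bond, which makes C5 a methylene end. C1-C10 drops to a single bond, and C10-N9 rises to a double bond. N6-C8 drops to a double bond, and C8 then carries the former H5 beside its methyl group. The product `C=C(C)/C(=N\N=C\C)OC` has no formal charge on either nitrogen. Each barrier stands above the reactant at its lowest located minimum; one level serves throughout, B3LYP-D3(BJ)/def2-SVP, and the energies are electronic; a solvent model enters by single points alone, on the geometries optimised in the gas phase. This step's barrier is 20.6 kcal/mol in the gas phase and 20.5 kcal/mol in a conductor-like polarizable continuum model of acetonitrile; the shift with the change of medium is -0.1 kcal/mol. Looking at all 99 counted steps of this class, a median shift of -0.7 kcal/mol is found, and a span of -1.1 kcal/mol to -0.3 kcal/mol for eight of ten; this step is one of the counted; it lies above that span. As for a further step of this class, its barrier in the gas phase less 0.7 kcal/mol stands for the one in the conductor-like model of acetonitrile, plus or minus 0.4 kcal/mol, the span's greatest distance from the median; no error of a continuum model is in that margin, only the spread of the shift; more than half of the median shift is margin here (0.4 kcal/mol of 0.7 kcal/mol): the direction carries to a further step, the size much less so. With this step's own numbers the rule reads 20.6 kcal/mol less 0.7 kcal/mol, or 19.9 kcal/mol; computed in the conductor-like model of acetonitrile, the barrier is 20.5 kcal/mol; the two lie 0.6 kcal/mol apart, outside the margin; without the 0.7 kcal/mol of the rule the gap is 0.1 kcal/mol, the smaller of the two: here the 0.7 kcal/mol takes the estimate further off.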